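`C1COC([C@H:1]2[CH:7]=[N:6][CH2:9]2)O1>>C1COC(/[CH:1]=[CH:7]\[N:6]=[CH2:9])O1`

`CCOC(=O)[C@H:1]1[CH:7]=[N:6][CH2:9]1>>CCOC(=O)/[CH:1]=[CH:7]\[N:6]=[CH2:9]`

The two reactions shown share their class: either one, taken from left to right as drawn, is a four-electron ring opening of a 1-azetine.

Both reactions share one reacting skeleton of four atoms: C1, C7, N6 and C9. On the left-hand side of each, these four atoms form a four-membered ring, in which C7 and N6 are joined by a double bond and C9 is a methylene carbon bonded to N6 and C1. On the right-hand side of each stands an open chain with the sequence C1, C7, N6, C9, ending in a methylene group at C9. C1-C9 breaks, and the ring is gone with it. C1-C7 rises to a double bond, N6-C9 rises to a double bond, and C7-N6 drops to a single bond. The one group that is changed sits on C1, an atom whose bonds change, on both sides of each reaction: in the 1,3-dioxolan-2-yl member it is a five-membered ring with two oxygens, bonded to C1 through the carbon between them; in the ethoxycarbonyl member it is an ester group, bonded to C1 through its carbonyl carbon.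

Reaction energies are ranked with their signs, the more negative being the lower, and not ranked at 1.0 kcal/mol or less apart; only the level changes; the reaction energies stay electronic and in the gas phase; both reaction energies are defined alike: the difference between the reactant and the product, each at its lowest located minimum, with the left-hand side subtracted; reactants and products keep the structures optimised at B3LYP-D3(BJ)/def2-SVP, at whichever level their energy is computed.

At B3LYP/def2-SVP, -7.9 kcal/mol is computed as the reaction energy of the 1,3-dioxolan-2-yl member, -9.8 kcal/mol as that of the ethoxycarbonyl member: a difference of 1.9 kcal/mol, and the ethoxycarbonyl member lies lower.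

The 1,3-dioxolan-2-yl member's reaction energy at B3LYP-D3(BJ)/def2-SVP amounts to -7.1 kcal/mol, the ethoxycarbonyl member's to -10.1 kcal/mol; the difference comes to 3.0 kcal/mol, and the lower value belongs to the ethoxycarbonyl member.

On paper, the ethoxycarbonyl member's reaction forwards and the 1,3-dioxolan-2-yl member's backwards add up to an exchange, whose energy is the ethoxycarbonyl member's reaction energy less the 1,3-dioxolan-2-yl member's.

From B3LYP/def2-SVP to B3LYP-D3(BJ)/def2-SVP, +0.8 kcal/mol is the shift of the 1,3-dioxolan-2-yl member's reaction energy and -0.3 kcal/mol that of the ethoxycarbonyl member's; the difference was -1.9 kcal/mol and becomes -3.0 kcal/mol: a change of 1.1 kcal/mol.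

In this class, where 399 pairs of 336 reactions are counted, by size, reaction energies shift by 1.0 kcal/mol in the median and differences change by 0.3 kcal/mol; eight in ten differences change by no more than 0.7 kcal/mol; of 312 pairs with a lower member at B3LYP/def2-SVP, that member is still the lower at B3LYP-D3(BJ)/def2-SVP in 297, the other one in 1, and the call is too close in 14; this pair was itself counted.

Given a further pair from this class, take the difference as it stands at B3LYP/def2-SVP and use that value at B3LYP-D3(BJ)/def2-SVP: eight pairs out of ten stay within 0.7 kcal/mol; in 297 of the 312 ranked pairs the lower member stays the same; single reaction energies are shifted at least twice as much, 1.0 kcal/mol against 0.3 kcal/mol in the median; the counts compare one setting with the other and give no verdict on either level.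

The rule, applied to this pair, misses by 1.1 kcal/mol, outside the 0.7 kcal/mol allowed; at B3LYP/def2-SVP as at B3LYP-D3(BJ)/def2-SVP, the lower reaction energy belongs to the ethoxycarbonyl member.

How often such an estimate holds was counted on some computed cases of the class; for further cases it may hold less often.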